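The cyclobutyl member: `C[C:9]1=[C:6](C2CCC2)[CH2:1][O:8][S@:2](=O)[CH2:3]1>>C[C:9]([C:6](C1CCC1)=[CH2:1])=[CH2:3].O=[S:2]=[O:8]`. The methoxycarbonyl member: `COC(=O)[C:6]1=[C:9](C)[CH2:3][S@:2](=O)[O:8][CH2:1]1>>COC(=O)[C:6]([C:9](C)=[CH2:3])=[CH2:1].O=[S:2]=[O:8]`. Taken from left to right as drawn, each of the two reactions is a retro-hetero-Diels-Alder loss of sulfur dioxide from a sultine to a diene.

The two structures differ at one position: C6 carries a cyclobutyl ring in the cyclobutyl member and a methoxycarbonyl group in the methoxycarbonyl member. On the left-hand side of each reaction stands one molecule, a ring of six atoms that runs C1, O8, S2, C3, C9, C6 and closes back to C1, with a double bond between C9 and C6. On the right-hand side stand two molecules: an open-chain diene with the carbon chain C1, C6, C9, C3, and sulfur dioxide, which holds S2 and O8. In both reactions, two bonds of the ring break, C3-S2 and C1-O8. C3-C9 rises to a double bond, and so does C6-C1. C9-C6 drops to a single bond. O8-S2 rises to a double bond. The cyclobutyl ring is attached to C6 through one of its carbon atoms, the methoxycarbonyl group through its carbonyl carbon. On both sides of each reaction, the changed group stands directly on C6, an atom whose bonds change. On the left-hand side, C6 lies two bonds from each of C3 and O8 and three from S2. On the right-hand side, C6 is an inner carbon of the diene, bonded to C9 and to the methylene end C1.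

A difference of 1.0 kcal/mol or less is too close to call; above that, the lower reaction energy is the more negative or less positive one; neither the kind of energy nor the level changes: each number is an electronic reaction energy at B3LYP-D3(BJ)/def2-SVP; both reaction energies are defined alike: the difference between the separate, relaxed molecules of the two sides, with the left-hand side subtracted; the structures of reactants and products were optimised once, in the gas phase, and both media use them. In the gas phase the reaction energy of the cyclobutyl member is 15.3 kcal/mol and that of the methoxycarbonyl member 16.9 kcal/mol: the cyclobutyl member is lower in reaction energy by 1.6 kcal/mol. The cyclobutyl member has a reaction energy of 16.4 kcal/mol in a conductor-like polarizable continuum model of acetonitrile, the methoxycarbonyl member one of 17.7 kcal/mol: a difference of 1.3 kcal/mol, and the cyclobutyl member lies lower. Run the methoxycarbonyl member's reaction forwards and the cyclobutyl member's backwards, on paper: the energy of that exchange is the methoxycarbonyl member's reaction energy less the cyclobutyl member's. From the gas phase to the conductor-like model of acetonitrile, +1.1 kcal/mol is the shift of the cyclobutyl member's reaction energy and +0.8 kcal/mol that of the methoxycarbonyl member's; the difference reads +1.6 kcal/mol in the gas phase and +1.3 kcal/mol in the conductor-like model of acetonitrile and so changes by 0.3 kcal/mol. Within the class (306 counted pairs from 266 reactions), this change of medium shifts a reaction energy by 0.6 kcal/mol and the difference within a pair by 0.3 kcal/mol, median sizes; in eight pairs out of ten the difference changes by at most 0.7 kcal/mol; for the 159 pairs that can be ranked in the gas phase, the ranking in the conductor-like model of acetonitrile is the same in 140, reversed in none and too close to call in 19; this pair was itself counted for the class. If a pair is a new one of this class, no correction is applied: the difference in the gas phase is taken over in the conductor-like model of acetonitrile, and eight times out of ten that misses by 0.7 kcal/mol or less; the lower member stays the lower in 140 of 159 pairs that can be ranked; single reaction energies are shifted at least twice as much, 0.6 kcal/mol against 0.3 kcal/mol in the median; the counts compare one setting with the other and give no verdict on the continuum model. In this pair the difference changes by 0.3 kcal/mol, within the rule's 0.7 kcal/mol; and the cyclobutyl member keeps the lower reaction energy from the gas phase to the conductor-like model of acetonitrile.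

How often such an estimate holds was counted on some computed cases of the class; for further cases it may hold less often.

Oxidised sulfur needs a larger basis than def2-SVP. On the same geometries the more reliable ωB97M-V/def2-TZVP gives gas-phase reaction energies of +8.6 kcal/mol for the cyclobutyl member and +10.6 kcal/mol for the methoxycarbonyl member.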